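For `O=C1C[CH:3]([OH:9])C1>>[H][H].O=C1C[C:3](=[O:9])C1`, where H9-H3 has to be made and C3-H3 and O9-H9 have to be broken, what is the barrier, and what allowance goes with a next step of its kind?

The steps of one class all share one pattern of changing bonds between the same elements; in this step a hydrogen-hydrogen bond forms, a carbon-hydrogen bond breaks, a hydrogen-oxygen bond breaks and a carbon-oxygen single bond becomes a double bond; the members are steps that start from one molecule, taken from two public data sets and computed anew. Of a structure only the changing bonds, and which of them have an atom in common, decide on membership; 9 non-hydrogen atoms is the largest member's size.

The reactant is a cyclobutanone: four carbon atoms form one ring, one of them carries the ketone oxygen, and two methylene groups link that carbonyl carbon to C3. C3 is the ring carbon bearing the hydroxyl group, and its four neighbours are H3, O9 and the two methylene carbons. O9 is bonded to C3 and H9. The hydrogens H3 and H9 start on neighbouring atoms, H3 on carbon and H9 on oxygen. At the saddle point C3, H3, H9 and O9 make up a ring of four atoms. O9-C3, drawn single in the reactant, rises to a double bond, which makes C3 a second ketone carbon of the ring and the ring product a cyclobutanedione; H9-H3 is the one bond of the other product, dihydrogen.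

The geometries come from B3LYP-D3(BJ)/def2-SVP; the barriers, electronic energies in the gas phase, count from the minimum at the reactant end of the path. From M06-2X/def2-TZVP to ωB97M-V/def2-TZVP this step's barrier goes from 92.7 kcal/mol to 90.8 kcal/mol: by -1.9 kcal/mol. Eight of ten of the 106 steps of its class computed alike show a move between -2.7 kcal/mol and -1.4 kcal/mol, with a median of -1.8 kcal/mol: this step lies inside that span. For a next step of this class computed alike: add the class's median to the barrier at M06-2X/def2-TZVP and allow for 0.9 kcal/mol: in eight of ten or more of these steps the sum lay that near the barrier at ωB97M-V/def2-TZVP. If nothing is added, this step's barrier at M06-2X/def2-TZVP is 1.9 kcal/mol off the one at ωB97M-V/def2-TZVP; with the median added the sum reads 90.9 kcal/mol and misses by 0.1 kcal/mol: within the allowance. This step belongs to the 106 steps counted.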